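`CC[S:7][O:9][CH2:6][C:4]#[C:3]C(F)F`

C3-S7 to make and C6-O9 to break in `CC[S:7][O:9][CH2:6][C:4]#[C:3]C(F)F>>CC[S@:7](=[O:9])[C:3](C(F)F)=[C:4]=[CH2:6]`. As drawn, from left to right, this step is a [2,3]-sigmatropic rearrangement of a propargylic sulfenate to an allenyl sulfoxide. Reactant side: an open chain with no ring anywhere. S7 carries an ethyl group and a single bond to O9. O9 is bonded to the methylene carbon C6, and C6 is bonded to C4. C4 and C3 share a triple bond, and C3 carries a difluoromethyl group. Read from sulfur, the reacting atoms are S7, O9, C6, C4 and C3, a chain of five atoms with S7 and C3 at its two ends. Product side: an open chain again. The new C3-S7 bond puts sulfur on the carbon with the difluoromethyl group. C6-O9 is lost, and C6 is a methylene end. O9 is bonded to S7 alone: O9-S7 rises to a double bond, and the sulfur is drawn with a defined configuration. C4-C6 rises to a double bond. C3-C4, triple in the reactant, is a double bond in the product. C4, bonded to carbon alone, is the middle carbon of the allene unit. Each reaction energy is taken between the reactant and the product, each at its lowest located minimum; electronic energies in the gas phase are used throughout; one set of geometries, optimised at B3LYP-D3(BJ)/def2-SVP, serves both levels. This step's reaction energy reads -5.2 kcal/mol at M06-2X/def2-TZVP and -7.8 kcal/mol at ωB97M-V/def2-TZVP; that is a shift of -2.6 kcal/mol. Among the 138 steps counted for this class, the shift has a median of -2.6 kcal/mol, eight of ten from -3.4 kcal/mol to -1.9 kcal/mol; not among those counted, this step lies inside that span. With a further step of this class in hand, the reaction energy at ωB97M-V/def2-TZVP is estimated as the one at M06-2X/def2-TZVP less 2.6 kcal/mol, with a margin of 0.8 kcal/mol (how far that span reaches from its median); the margin is on the shift between the two levels alone, not on how accurate either level is. On this step -5.2 kcal/mol less 2.6 kcal/mol gives -7.8 kcal/mol, which is the value computed at ωB97M-V/def2-TZVP to the tenth; without the median shift the two values lie 2.6 kcal/mol apart.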